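The forecaster thought first of the small ring in the reactant. The step in question is this one: `CO[C@H:1]1[CH:8]=[C:9](F)[C:2]1=O>>CO/[CH:1]=[CH:8]/[C:9](F)=[C:2]=O`. The step drawn here, read from left to right, is an electrocyclic ring opening of a cyclobutenone to a vinylketene.

Reading the labels, the ring of the reactant holds four carbon atoms. C1 is the saturated carbon and carries the methoxy group, C8 bears a hydrogen, C9 bears the fluorine, and C2 is the carbonyl carbon, joined to both C9 and C1. C8 and C9 share the ring double bond. In the product the chain runs open from C1 through C8 and C9 to C2, with the methoxy group still on C1, the fluorine still on C9 and the oxygen still on C2. One bond breaks, C2-C1, and no bond forms. C8-C1 rises to a double bond, C2-C9 rises to a double bond, and C9-C8 drops to a single bond.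

From these structures alone the forecaster reasoned that two opposing terms would set the barrier. One would be the cost of breaking the four-membered ring, and the other would be the stabilisation provided by the developing conjugated system. The forecaster argued that opening the ring would be the main driving force. The forecaster reasoned that the methoxy group on C1 would rotate outward during the opening. Such a group should interact favourably with the emerging pi system, and it should lower the barrier relative to the ring without the substituent. The fluorine on C9 was thought to be roughly neutral toward the barrier. On the geometry, the forecaster reasoned that the breaking bond must lengthen a good way before the pi system could be established. The forecaster concluded that the transition state should sit at the centre of the path. The forecaster judged that a definite value could be named for the barrier, and that a definite value could be named for the C2-C1 distance at the transition state.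

The calculation takes these questions in turn. The path has a single stage. Its saddle point carries a single imaginary frequency of 516i cm-1. The height of that saddle comes next. Energies are given in enthalpy at ωB97M-V/def2-TZVP//B3LYP-D3(BJ)/def2-SVP in the gas phase, unless something else is named, and a barrier is counted from the minimum at the reactant end of the path. Placing the molecule in continuum surroundings is the first check. Going from the gas phase to the SMD (solvation model based on density) continuum model of toluene at B3LYP-D3(BJ)/def2-SVP, in electronic energy, moves the barrier, counted from the reactant at its lowest located minimum, by 0.6 kcal/mol, which counts as about the same. Likewise, going from the gas phase to the SMD (solvation model based on density) continuum model of acetonitrile at B3LYP-D3(BJ)/def2-SVP, in electronic energy, moves the barrier, counted from the reactant at its lowest located minimum, by 0.8 kcal/mol, which counts as about the same. On the geometries optimised at B3LYP-D3(BJ)/def2-SVP, the saddle point's and those of the minima on both sides, the barrier in enthalpy above the minimum at the reactant end of the path in the gas phase comes to 22.2 kcal/mol at B3LYP-D3(BJ)/def2-SVP, 22.6 kcal/mol at B3LYP-D3(BJ)/6-31G(d), 27.8 kcal/mol at M06-2X/6-31G(d), 26.3 kcal/mol at M06-2X/def2-TZVP and 27.0 kcal/mol at ωB97M-V/def2-TZVP. The blind forecast of 23.0 kcal/mol for the barrier in enthalpy above the minimum at the reactant end of the path at ωB97M-V/def2-TZVP//B3LYP-D3(BJ)/def2-SVP in the gas phase came out 4.0 kcal/mol too low. The same path has a reaction energy of 8.9 kcal/mol in enthalpy between the minima at the two ends of the path at ωB97M-V/def2-TZVP//B3LYP-D3(BJ)/def2-SVP in the gas phase.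

The geometry of the breaking bond is the next matter. The optimised structures have C2-C1 at 1.58 Å at the reactant end of the path and C2-C1 at 2.16 Å at the transition state. The forecast of 2.12 Å for C2-C1 came out 0.04 Å too short, which counts as a hit.

The electronic side of the saddle point remains. By bond order is meant the Wiberg bond order in the IAO basis, by charge the IAO charge, at B3LYP-D3(BJ)/def2-SVP. The carbonyl carbon carries 0.33 e on C2 at the reactant end of the path, beside 0.30 e on C2 at the transition state. The methoxy-bearing carbon carries 0.06 e on C1 at the reactant end of the path, beside 0.02 e on C1 at the transition state. The breaking bond retains a bond order of 0.37 for C2-C1. The other three bonds of the chain show a bond order of 1.30 for C2-C9, a bond order of 1.30 for C8-C1 and a bond order of 1.40 for C9-C8. C2-C1 has made 61% of its change in bond order. The blind forecast that the transition state would be central does not hold: the saddle point is late.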